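`FC(F)(F)c1ccc([S@H+:5][SiH2-:2])cc1>>FC(F)(F)c1ccc([S:5][SiH3:2])cc1`

`Cc1ccc([S@H+:5][SiH2-:2])cc1>>Cc1ccc([S:5][SiH3:2])cc1`

The two reactions drawn here belong to one class: read from left to right, each is a shift of a hydrogen from sulfur to silicon in the Lewis adduct of a silylene with a single thiol molecule, the second half of the insertion into the S-H bond, computed in the gas phase.

One group separates the two structures: the trifluoromethyl member has a trifluoromethyl group on the benzene ring where the methyl member has a methyl group. Everything else in the drawings is the same, labels included. In each reactant a para-substituted benzene ring carries sulfur S5, and S5 holds three bonds: to the ring, to H5 and to silicon Si2. S5 bears a formal positive charge. Si2 bears a formal negative charge, and besides S5 it holds two hydrogens of its own, which take no part in the change as drawn. The varied group stands on the ring carbon para to the carbon that bears S5. That puts it on neither reacting atom and on no atom next to one: the ring lies between it and S5, and Si2 is one bond beyond S5. In the same step for both members, Si2-H5 forms and S5-H5 breaks. Si2-S5 is drawn as a single bond on both sides of the arrow. The products are neutral aryl silyl sulfides: S5 has two bonds, to the ring and to Si2, both formal charges are gone, and Si2 carries three hydrogens, the former H5 among them.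

The kind of energy and the level stay the same throughout: electronic energy, at B3LYP-D3(BJ)/def2-SVP; a barrier means, for both members, the height above the reactant at its lowest located minimum; which barrier is the lower is said only for gaps over 1.0 kcal/mol; the energies in both media rest on the geometries optimised in the gas phase.

In the gas phase, the trifluoromethyl member has a barrier of 11.5 kcal/mol and the methyl member one of 13.1 kcal/mol; the gap is 1.6 kcal/mol, and the lower barrier is the trifluoromethyl member's.

In a conductor-like polarizable continuum model of toluene one finds a barrier of 13.8 kcal/mol for the trifluoromethyl member and of 15.1 kcal/mol for the methyl member; the trifluoromethyl member's is the lower by 1.3 kcal/mol.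

Set against the gas phase, the conductor-like model of toluene moves the trifluoromethyl member's barrier by +2.3 kcal/mol and the methyl member's by +2.0 kcal/mol: the gap (the methyl member's barrier less the trifluoromethyl member's) goes from +1.6 kcal/mol to +1.3 kcal/mol and so moves by 0.3 kcal/mol.

Taking the counted pairs of the class together, 123 pairs of 117 reactions, a barrier's move has a median size of 2.1 kcal/mol, a gap's move one of 0.2 kcal/mol, and eight of ten gaps move by no more than 0.4 kcal/mol; the order that is called in the gas phase, in 50 pairs, stands in the conductor-like model of toluene in 43, is turned round in none and is too close to call in 7; the class's count takes in this pair too.

When a further pair of the class is taken up, the gap in the gas phase carries over to the conductor-like model of toluene as it is, within 0.4 kcal/mol in eight cases of ten; against a gap's 0.2 kcal/mol, a barrier's own median move is 2.1 kcal/mol: twice as much or more; how true the continuum model is lies outside these numbers.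

For this pair the gap's move is 0.3 kcal/mol: within the 0.4 kcal/mol that covers eight cases of ten; the pair's order holds: the trifluoromethyl member has the lower barrier in the gas phase and in the conductor-like model of toluene.

How often such an estimate holds was counted on some computed cases of the class; for further cases it may hold less often.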